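`COC(=O)C[N+:9](=[CH2:1])[O-:4].C[C:8](C(F)(F)F)=[CH2:3]`

What does replacing the ethyl group on C8 by a trifluoromethyl group do to the barrier of this nitrone cycloaddition?

The nitrone `[CH2:1]=[N+:9]([O-:4])CC(=O)OC` has its reacting ends at C1, a methylene carbon, and at O4, and N9 between them carries a side chain with a methyl ester. The alkene `[CH2:3]=[C:8](C)C(F)(F)F` has a bare methylene end, C3, and its other end, C8, bears a methyl group and the trifluoromethyl group. In the ethyl member, the alkene is `[CH2:3]=[C:8](C)CC`, with an ethyl group on C8 in that place. The reaction as drawn is `COC(=O)C[N+:9](=[CH2:1])[O-:4].C[C:8](C(F)(F)F)=[CH2:3]>>COC(=O)C[N:9]1[CH2:1][CH2:3][C@@:8](C)(C(F)(F)F)[O:4]1`. C1-C3 forms and O4-C8 forms. The product ring holds five atoms: N9, C1, C3, C8 and O4. The changed group sits directly on C8, an atom of a new bond, and one atom away from C3.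

From the structures one would expect the decisive difference to be electronic. The forecaster reasoned that the trifluoromethyl group would pull electron density out of the alkene by induction. That pull should lower the empty pi orbital of the alkene and bring it closer to the filled orbital of the nitrone. The forecaster concluded that the trifluoromethyl member would have the lower barrier by a stated margin.

Unless something else is named, barriers are counted from the separated molecules and given in electronic energy, in the gas phase, at ωB97M-V/def2-TZVP//B3LYP-D3(BJ)/def2-SVP. The blind forecast that the trifluoromethyl member would have the lower barrier holds: the barrier in electronic energy above the separated molecules at ωB97M-V/def2-TZVP//B3LYP-D3(BJ)/def2-SVP in the gas phase for the ethyl member, 11.8 kcal/mol, is higher than that for the trifluoromethyl member, 8.0 kcal/mol. On the size of the gap, the blind forecast of 1.5 kcal/mol for the gap by which the trifluoromethyl member would lie below the other, both barriers taken in electronic energy above the separated molecules at ωB97M-V/def2-TZVP//B3LYP-D3(BJ)/def2-SVP in the gas phase, came out 2.3 kcal/mol too small. The barrier in electronic energy above the separated molecules at ωB97M-V/def2-TZVP//B3LYP-D3(BJ)/def2-SVP in the gas phase of the trifluoromethyl member lies 3.8 kcal/mol below that of the ethyl member.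

Now the two transition states. In both members the reacting atoms form a ring of five atoms on an exo path. Endo and exo go by the alkene's methyl group here, and not by the group that is varied. Charges are IAO charges and bond orders are Wiberg bond orders in the IAO basis, at B3LYP-D3(BJ)/def2-SVP. The transition state is early in both members. The two members are about the same in the mean share of their change in bond order that the two forming bonds have made, the charge on C1 and the synchronicity, all at the transition state.

The atom to look at next is C8, the bearer of the changed group. The charge on C8 at the transition state of the trifluoromethyl member, 0.01 e, is more negative than that at the transition state of the ethyl member, 0.09 e. O4 is the other end of that forming bond, and the charge on O4 at the transition state of the ethyl member, -0.47 e, is more negative than that at the transition state of the trifluoromethyl member, -0.44 e. At C3, on the forming C1-C3 bond, the ethyl member shows a charge of -0.33 e on C3 at the transition state of the ethyl member, and the trifluoromethyl member shows a charge of -0.31 e on C3 at the transition state of the trifluoromethyl member.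

The step ends in the closed ring, and for that end point the reaction energy in electronic energy between the separate, relaxed molecules of the two sides at ωB97M-V/def2-TZVP//B3LYP-D3(BJ)/def2-SVP in the gas phase for the ethyl member, -39.4 kcal/mol, and that for the trifluoromethyl member, -38.6 kcal/mol, are about the same. Finally, the barrier in electronic energy above the separated molecules at B3LYP-D3(BJ)/def2-SVP in the gas phase for the ethyl member, 5.1 kcal/mol, is higher than that for the trifluoromethyl member, 1.2 kcal/mol.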